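`O=C[C:8]1=[C:9](C(F)(F)F)[C@@H:1]2CC[C@H:4]1[C:6]2=[O:5]`

The ketone carbon C6, double-bonded to O5, bridges the two bridgehead carbons C1 and C4. C1 is bonded to C9, which carries the trifluoromethyl group; C4 is bonded to C8, which carries the formyl group. C8 and C9 share a double bond, and a bridge of two methylene groups links C1 and C4 on the other side. The step as drawn is `O=C[C:8]1=[C:9](C(F)(F)F)[C@@H:1]2CC[C@H:4]1[C:6]2=[O:5]>>O=C[C:8]1=[CH:4]CC[CH:1]=[C:9]1C(F)(F)F.[C-:6]#[O+:5]`. As drawn, from left to right, this step is a cheletropic loss of carbon monoxide from a cyclic ketone to a diene.

Read from the structures, C1-C6 and C4-C6 break, and C6 leaves with O5 as carbon monoxide. C1-C9 rises to a double bond, C8-C4 rises to a double bond, C6-O5 rises to a triple bond, and C9-C8 drops to a single bond. What remains is a six-membered ring with the formyl group on C8 and the trifluoromethyl group on C9.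

The saddle point and the minima on both sides were optimised at B3LYP-D3(BJ)/def2-SVP; M06-2X/6-311+G(d,p) and ωB97M-V/def2-TZVP enter as single points on those structures. What does each single point do to the barrier of this one step? How high is the saddle point at each level, and what separates the two sides of the reaction?

What follows is electronic energy at B3LYP-D3(BJ)/def2-SVP in the gas phase wherever nothing else is named, with each barrier counted from the reactant at its lowest located minimum. The shifts come first. Set against B3LYP-D3(BJ)/def2-SVP, M06-2X/6-311+G(d,p)//B3LYP-D3(BJ)/def2-SVP moves the barrier, counted from the reactant at its lowest located minimum, by 0.3 kcal/mol, which counts as about the same, both in electronic energy in the gas phase. Turning to the remaining single point, set against B3LYP-D3(BJ)/def2-SVP, ωB97M-V/def2-TZVP//B3LYP-D3(BJ)/def2-SVP raises the barrier, counted from the reactant at its lowest located minimum, by 2.5 kcal/mol, both in electronic energy in the gas phase.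

Now for the barriers themselves: keeping the structures of the saddle point and of the minima on both sides as B3LYP-D3(BJ)/def2-SVP gave them, the barrier in electronic energy above the reactant at its lowest located minimum in the gas phase is 32.6 kcal/mol at B3LYP-D3(BJ)/def2-SVP, 32.3 kcal/mol at M06-2X/6-311+G(d,p) and 35.1 kcal/mol at ωB97M-V/def2-TZVP.

The remaining question concerns the ketone on one side and the diene with carbon monoxide on the other. The calculation finds a reaction energy of 10.2 kcal/mol in electronic energy between the separate, relaxed molecules of the two sides at B3LYP-D3(BJ)/def2-SVP in the gas phase. Next comes a reaction energy of 4.8 kcal/mol in electronic energy between the separate, relaxed molecules of the two sides at M06-2X/6-311+G(d,p)//B3LYP-D3(BJ)/def2-SVP in the gas phase, and then a reaction energy of 6.2 kcal/mol in electronic energy between the separate, relaxed molecules of the two sides at ωB97M-V/def2-TZVP//B3LYP-D3(BJ)/def2-SVP in the gas phase.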